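`[CH:7]#[N+:4][CH2-:8].CC(C)C[CH:2]=[C:9](C)C`

Study notes on what "the barrier" means for one saddle point.

Bonds to make: C7-C2 and C8-C9, in `[CH:7]#[N+:4][CH2-:8].CC(C)C[CH:2]=[C:9](C)C>>CC(C)C[C@H:2]1[CH:7]=[N:4][CH2:8][C:9]1(C)C`. Nothing is drawn as breaking. C2-C9 drops to a single bond, and C7-N4 goes from a triple to a double bond.

Reading the left side atom by atom. In `[CH:7]#[N+:4][CH2-:8]`, C7 is the end carbon with one hydrogen, tied to N4 by three bonds; N4 has the positive formal charge and C8, a methylene end, has the negative one. In `C[C:9](C)=[CH:2]CC(C)C`, C2 carries one hydrogen and the branched alkyl chain, and C9 carries two methyl groups. C7 joins C2 and C8 joins C9, which puts the chain beside C7 and the two methyl groups beside C8. The product `CC(C)C[C@H]1C=NCC1(C)C` has a five-membered ring made of one nitrogen and four carbons.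

The step drawn here, read from left to right, is a 1,3-dipolar cycloaddition of a nitrile ylide to an alkene.

Open points for later me: how high is the saddle point over the two separated molecules? How much does that number move when the same structures go to another level? And where does the path end?

A barrier is a number with conditions attached, so pin those down now. Unless the sentence names something else, read every energy as electronic energy at ωB97M-V/def2-TZVP on geometries from B3LYP-D3(BJ)/def2-SVP in the gas phase and every barrier as measured from the separated molecules.

This step has a barrier that comes to 12.0 kcal/mol above the separated molecules, in electronic energy at ωB97M-V/def2-TZVP//B3LYP-D3(BJ)/def2-SVP in the gas phase.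

Now keep the structures fixed and swap the level alone. One set of structures, the saddle point and the minima on both sides as optimised at B3LYP-D3(BJ)/def2-SVP, gives a barrier in electronic energy above the separated molecules in the gas phase of 9.3 kcal/mol at B3LYP-D3(BJ)/def2-SVP, 11.2 kcal/mol at B3LYP-D3(BJ)/def2-TZVP, 13.5 kcal/mol at ωB97X-D/def2-TZVP and 12.0 kcal/mol at ωB97M-V/def2-TZVP.

I want each shift counted from the level that made the geometries. With B3LYP-D3(BJ)/def2-SVP as the reference, B3LYP-D3(BJ)/def2-TZVP//B3LYP-D3(BJ)/def2-SVP gives a barrier, counted from the separated molecules, that is 1.9 kcal/mol higher, in electronic energy in the gas phase.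

Same bookkeeping for the second comparison. With B3LYP-D3(BJ)/def2-SVP as the reference, ωB97X-D/def2-TZVP//B3LYP-D3(BJ)/def2-SVP gives a barrier, counted from the separated molecules, that is 4.2 kcal/mol higher, in electronic energy in the gas phase.

Last question: where the step leads. The step has a reaction energy of -61.7 kcal/mol between the minima at the two ends of the path, in electronic energy at B3LYP-D3(BJ)/def2-SVP in the gas phase. The path has a reaction energy of -69.9 kcal/mol between the minima at the two ends of the path, in electronic energy at ωB97M-V/def2-TZVP//B3LYP-D3(BJ)/def2-SVP in the gas phase.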